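Here are the bonds to make and break in `C1CC1C[C:8](CC1CC1)=[O+:4][O-:3].[OH2:7]>>C1CC1C[C:8](CC1CC1)([O:4][OH:3])[OH:7]`: C8-O7 and O3-H7 form, and O7-H7 breaks. As drawn, from left to right, this step is a gas-phase addition of the O-H bond of a single water or alcohol molecule across a carbonyl oxide.

What are the two molecules? The one on the left, `[O-:3][O+:4]=[C:8](CC1CC1)CC1CC1`, is the carbonyl oxide: a chain of three heavy atoms, C8, O4 and O3, with C8 double-bonded to O4 and O4 singly bonded to O3. As drawn, O4 carries the formal positive charge and O3, the terminal oxygen, carries the formal negative charge. The other molecule, `[OH2:7]`, is water, with O7 holding H7 and one further hydrogen.

What sits on the reacting atoms? C8 bears two identical substituents, and each of them reaches C8 through a methylene group. Each of those methylene groups carries a cyclopropyl ring, a ring of three carbons. O4 has no substituent of its own: its two neighbours are C8 and O3. O3 has O4 as its one neighbour and holds no hydrogen in the carbonyl oxide.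

Now walk the atoms through the step, and keep your eye on the oxygens. O7 goes to C8 and keeps its other hydrogen, which makes it a hydroxyl group on that carbon. H7 is the atom that changes partner: it starts on O7 and ends on O3. And where does that leave O4? C8-O4 drops to a single bond, and O4 stays joined to both C8 and O3. Look at the product, `[OH:3][O:4][C:8]([OH:7])(CC1CC1)CC1CC1`: C8 now has four single bonds, to O7, to O4 and to the two methylene groups. The chain of O4, O3 and H7 is a hydroperoxy group, and it shares its carbon with the hydroxyl group. The formal charges of the carbonyl oxide are gone from the drawing, and both cyclopropyl rings stand as they stood in the reactant.

At B3LYP-D3(BJ)/def2-SVP in the gas phase: electronic energies, counted from the complex of the two partners; a bond's progress is the share made of its change in Wiberg bond order between the path's two ends. 7.6 kcal/mol is the barrier, -31.4 kcal/mol the reaction energy. The saddle point in numbers: C8-O7 2.03 Å (bond order 0.32), O3-H7 1.46 Å (bond order 0.28) and O7-H7 1.08 Å (bond order 0.61). There the three forming and breaking bonds have come 27% of their way on the mean; in its class, 79 steps computed alike, the median is 27% and eight of ten lie between 20% and 32%: this step lies inside that span. These steps split at their median reaction energy, -31.0 kcal/mol: the more downhill half has its saddle points at a median of 23%, the other half at 29%: in this class the bonds have come less far at the saddle points of the more downhill steps; this step is of the more downhill half. Beside two other classes computed alike, from the most downhill on, each with its median reaction energy and the median of how far the bonds have come at its saddle points: a 1,5-electrocyclisation of an N-vinyl nitrile imine, 108 steps: -39.9 kcal/mol, 26%; this step's class, 79 steps: -31.0 kcal/mol, 27%; a 1,5-shift of an acyl group from oxygen to nitrogen, 35 steps: -6.4 kcal/mol, 37%. On a next step of this step's class allow for 7 points to either side of the class's median: eight of ten or more of its steps lie within that; less far the more downhill that next step is. At the more reliable ωB97M-V/def2-TZVP the median reaction energy for the 1,5-electrocyclisation of an N-vinyl nitrile imine would be about -51 kcal/mol in place of -39.9 kcal/mol.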